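`Clc1ccccc1[N:9]=[N+:8]=[N-:4].C/[CH:5]=[CH:1]\C=O`

Two bonds have to be made on this board, N9-C1 and N4-C5. We write the whole step out so that we can all read it: `Clc1ccccc1[N:9]=[N+:8]=[N-:4].C/[CH:5]=[CH:1]\C=O>>C[C@H:5]1[N:4]=[N:8][N:9](c2ccccc2Cl)[C@H:1]1C=O`. The step drawn here, read from left to right, is a 1,3-dipolar cycloaddition of an azide to an alkene.

Let us go through the partners slowly. In the azide `[N-:4]=[N+:8]=[N:9]c1ccccc1Cl` the nitrogen chain runs N9, N8, N4, with a formal plus charge on N8 and a formal minus charge on N4. N9 carries the benzene ring, and the chlorine sits on the ring carbon next to the one bonded to N9. In `C/[CH:5]=[CH:1]\C=O` the double bond joins C1 and C5; C1 carries the carbonyl group and C5 carries the methyl group. As drawn, these two groups stand on the same side of that double bond.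

Now we look at the product, `C[C@H:5]1[N:4]=[N:8][N:9](c2ccccc2Cl)[C@H:1]1C=O`. It has a ring of five atoms: N9, N8, N4, C5 and C1. C1-C5 drops to a single bond. N9-N8 drops to a single bond as well. C1 and C5 are both stereocentres in the drawing, and the chlorinated ring and the carbonyl group come through with their bonds as drawn on the left.

Before we write any energy on the board, we agree that the level is B3LYP-D3(BJ)/def2-SVP in the gas phase, the energies are given in electronic energy and a barrier is counted from the complex of the two partners, unless something else is named. Charges are IAO charges and bond orders are Wiberg bond orders in the IAO basis. The path has a single stage.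

At the transition state the reacting atoms form a ring of five atoms, and the arrangement is s-trans: the oxygen of the carbonyl group on C1 stands on the side of its bond to C1 away from the double bond C1-C5.

Where on the path does the transition state lie? 45% of the stretch of the path in which the bonds change lies before the transition state.

How high does it stand? Our calculation finds a 20.3 kcal/mol barrier at B3LYP-D3(BJ)/def2-SVP in the gas phase, in electronic energy, above the complex of the two partners. Beside it stands a 23.4 kcal/mol barrier at ωB97M-V/def2-TZVP//B3LYP-D3(BJ)/def2-SVP in the gas phase, in electronic energy, above the complex of the two partners.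

And how far have the two forming bonds come at that saddle point? At the transition state the two forming bonds stand, on average, at 38% of their change in bond order; under 40% counts as early and over 60% as late, so it is early; the per cent of the stretch measures something else, the place on the way.

Let us put our eyes on N9-C1 and N4-C5 once more. 49% into the stretch of the path in which the bonds change, the electronic energy at B3LYP-D3(BJ)/def2-SVP in the gas phase stands at 20.1 kcal/mol above the complex of the two partners; N9-C1 is 2.15 Å long (bond order 0.33), N4-C5 is 1.94 Å long (0.51).

We stay with N9-C1 and N4-C5 for one further look. 99% into that stretch the energy stands at -4.8 kcal/mol; N9-C1 is 1.57 Å long (bond order 0.88), N4-C5 is 1.50 Å long (0.96).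

From the point at 99% of that stretch the energy has 7.6 kcal/mol yet to fall to the minimum at the product end of the path. For the step as a whole we have a -12.4 kcal/mol reaction energy at B3LYP-D3(BJ)/def2-SVP in the gas phase, in electronic energy, between the minima at the two ends of the path. With the geometries unchanged, a better level, ωB97M-V/def2-TZVP, gives this step a reaction energy of -20.2 kcal/mol.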